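Groups on the reacting atoms, read off `C/[N:8]=[N+:3](\C)[N-:6]C(=O)C(F)(F)F.CS[C:1]#[CH:4]>>CS[C:1]1=[CH:4][N:8](C)[N:3](C)[N:6]1C(=O)C(F)(F)F`. N8 carries a methyl group and sits at one end of a chain of three nitrogens. N3, the middle nitrogen, carries a second methyl group and the formal positive charge. N6, at the other end, carries the formal negative charge and a trifluoroacetyl group, bonded to N6 through its carbonyl carbon. As drawn, N8 and N3 share a double bond, while N3 and N6 share a single bond. The partner is a terminal alkyne: C1 carries a methylthio group, bonded through sulfur, and C4 carries one hydrogen, with a triple bond between these two carbons.

Two new bonds tie the molecules together. N8-C4 forms, joining the methyl-bearing end of the chain to the alkyne's terminal carbon, and N6-C1 forms, joining the acylated end to the sulfur-bearing carbon. N8-N3 drops to a single bond, and C4-C1 drops to a double bond. The product has a new five-membered ring made of C1, C4, N8, N3 and N6, and the formal charges on N3 and N6 are gone.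

Of this reaction's class 47 reactions are computed by us and summarised on a card (the numbers of one class's reactions, counted together); each is, as drawn, a 1,3-dipolar cycloaddition of an azimine to an alkyne; without exception they pair an azimine that bears methyl groups on its middle nitrogen and one end nitrogen and a group on the other, with a terminal alkyne; where a reaction has more than one path, the card counts the one that bonds the substituted carbon of the alkyne to the end nitrogen of the dipole that bears no methyl group; they have 15 to 19 non-hydrogen atoms in all. The setting: electronic energy, ωB97M-V/def2-TZVP//B3LYP-D3(BJ)/def2-SVP, the gas phase; a barrier is measured from the separated molecules. The barriers on the card centre on a median of 15.1 kcal/mol and, for eight of ten, stay between 11.3 kcal/mol and 17.7 kcal/mol. On its own members, one left out at a time, the card's estimate errs by 2.4 kcal/mol on the mean and stays within two kcal/mol for 51% of them. Left out in its turn, this reaction is given 15.2 kcal/mol. Calculated, this reaction's barrier is 12.7 kcal/mol. Among the card's barriers this one lies inside the span that holds eight of ten. The estimate is 2.5 kcal/mol too high; this miss is about as large as the card's mean error, 2.4 kcal/mol. At the saddle point, for N8-C4 eight of ten of the card's reactions have 1.96 Å to 2.06 Å, the card estimates 2.02 Å, and the calculation gives 1.96 Å; for N6-C1 eight of ten of the card's reactions have 2.24 Å to 2.46 Å, the card estimates 2.33 Å, and the calculation gives 2.45 Å. Which of the two forming bonds is the longer, the estimate has right: N6-C1.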